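`c1cc([C:6](=[CH2:5])/[CH:3]=[CH:1]\[CH:10]=[CH:9]/[CH3:11])ccn1`

A pyridine ring sits on C6, joined through the ring carbon opposite the nitrogen, and a methyl group, C11, sits at the other end of the carbon chain: `c1cc([C:6](=[CH2:5])/[CH:3]=[CH:1]\[CH:10]=[CH:9]/[CH3:11])ccn1>>c1cc(/[C:6]([CH3:5])=[CH:3]/[CH:1]=[CH:10]\[CH:9]=[CH2:11])ccn1`.

As drawn, from left to right, this step is a [1,7]-sigmatropic hydrogen shift.

In the reactant, C6 carries three things: the pyridine ring, a methylene group, C5, joined by a double bond, and a chain that runs through C3, C1, C10 and C9 to C11. C6 bears no hydrogen, and each of C3, C1, C10 and C9 bears one. The chain has double bonds at C1-C3 and C9-C10 and single bonds at C3-C6 and C10-C1. Counting C5-C6 as well, three double bonds alternate with single bonds along six carbons, from C5 to C9, and the methyl carbon C11 is joined to C9 by a single bond. At C1-C3, C6 and C10 are drawn on the same side, and at C9-C10, C1 and C11 are drawn on the same side. The pyridine ring has six members, and none of its bonds is among those that change.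

The hydrogen that changes partner is H11, one of the three on C11. Its new partner is C5, at the opposite end of a chain of seven carbons. H11-C11 breaks and H11-C5 forms. Every carbon-carbon bond of the chain changes as well: C11-C9 rises to a double bond, C9-C10 drops to a single bond, C10-C1 rises to a double bond, C1-C3 drops to a single bond, C3-C6 rises to a double bond, and C6-C5 drops to a single bond.

The product has a new methyl group, C5, on C6, a new methylene end at C11, and the pyridine ring on a carbon of the new C3-C6 double bond.

Counted from the reactant at its lowest located minimum; in this class one molecule passes through the saddle point; all at B3LYP-D3(BJ)/def2-SVP, geometries and harmonic frequencies too, as an ideal gas at 298.15 K and 1 atm.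

The Gibbs free energy of activation is the electronic barrier plus the changes in zero-point energy and thermal enthalpy, plus the entropy term, which is minus the temperature times the change in entropy.

The barrier goes from 19.4 kcal/mol in electronic energy to 19.0 kcal/mol in free energy: by -0.4 kcal/mol.

Four in five of 333 counted reactions of the class show a correction from -1.4 kcal/mol to 0.0 kcal/mol, median -0.6 kcal/mol; here it lies inside that range.

Taking 0.6 kcal/mol off the electronic barrier of each of these reactions gave the one in free energy to within 0.8 kcal/mol in at least four cases in five: the margin to keep.

For this reaction the median correction gives 18.8 kcal/mol, the computed barrier 19.0 kcal/mol: a gap of 0.2 kcal/mol, inside the margin.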